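`[CH2:6]=[NH+:8][CH2-:9].CN(C)C(=O)C[C:7]#[CH:3]`

Which bonds have to be made, and which broken, between C6, C3, C7 and C9 in `[CH2:6]=[NH+:8][CH2-:9].CN(C)C(=O)C[C:7]#[CH:3]>>CN(C)C(=O)C[C:7]1=[CH:3][CH2:6][NH:8][CH2:9]1`?

As drawn, from left to right, this step is a 1,3-dipolar cycloaddition of an azomethine ylide to an alkyne.

What does the first molecule bring? `[CH2:6]=[NH+:8][CH2-:9]` is a chain of three heavy atoms, with N8 at its centre. C6 is a methylene carbon joined to N8 by a double bond. N8 carries one hydrogen and the formal positive charge. C9 is a methylene carbon joined to N8 by a single bond, and it carries the formal negative charge, leaving the molecule neutral overall.

What does the second molecule bring? `[CH:3]#[C:7]CC(=O)N(C)C` has its triple bond, C3-C7, at the end of the chain. C3 carries one hydrogen. C7 carries a methylene group, and that methylene group is attached to the carbonyl carbon of a dimethylamide group.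

Which bonds are new on the product side? C6-C3 forms at the hydrogen-bearing end of the alkyne, and C9-C7 forms at the end that carries the side chain.

Is any bond gone? No pair of atoms loses its connection entirely. C6-N8 drops to a single bond, and C3-C7, drawn triple on the left, is drawn double on the right.

What stands on the right? `CN(C)C(=O)CC1=CCNC1` is one molecule with a five-membered ring that contains one nitrogen, and it has no formal charges.

The two reaction energies told here are taken between the separate, relaxed molecules of the two sides, as the product side's energy less the reactant side's; the level is B3LYP-D3(BJ)/def2-SVP in the gas phase, for geometries and harmonic frequencies too; in this class two molecules become one.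

The electronic reaction energy of this step, -84.2 kcal/mol, becomes -78.2 kcal/mol with zero-point energy: the correction amounts to +6.0 kcal/mol.

Every vibration keeps some energy even at absolute zero, its zero-point energy; one molecule made from two has more vibrations than the two had together.

Taking every class together, over 22,029 computed steps in which two molecules become one, none larger than 28 non-hydrogen atoms, the correction has a median of +4.5 kcal/mol, and four in five lie between +3.4 kcal/mol and +5.6 kcal/mol; where no class is known, add 4.5 kcal/mol to the electronic reaction energy and keep a margin of 1.1 kcal/mol. That count is mostly of cycloadditions, though, and a whole class of any kind can lie outside its margin.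

Among 482 counted steps of this class the median correction is +4.8 kcal/mol; +4.2 kcal/mol to +5.8 kcal/mol holds four in five; this step lies over that range.

The reaction energy with zero-point energy of a further step of this class is estimated by its electronic reaction energy plus 4.8 kcal/mol, the margin being 1.0 kcal/mol (how far that range reaches from its median); what the margin covers is the correction's spread, not the error of a reaction energy.

This step by the coarser rule: -79.7 kcal/mol, against -78.2 kcal/mol from the calculation, a gap of 1.5 kcal/mol, outside that rule's margin of 1.1 kcal/mol.

With the class known, -84.2 kcal/mol plus 4.8 kcal/mol comes to -79.4 kcal/mol, which leaves 1.2 kcal/mol to the computed -78.2 kcal/mol, outside the class's margin of 1.0 kcal/mol; the nearer estimate is the class's.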